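Of the bonds to be made and broken, the drawing `C[C:3](=[CH2:8])[C:4](c1ccc(F)cc1)=[N+:6]=[N-:1]>>C[C:3]1=[C:4](c2ccc(F)cc2)[N:6]=[N:1][CH2:8]1` has one new bond, C8-N1, between the methylene carbon C8 and the end nitrogen N1 of the diazo unit. As drawn, from left to right, this step is a 1,5-electrocyclisation of a vinyldiazo compound to a 3H-pyrazole. The reactant is an open chain in which C8 is doubly bonded to C3, C3 also bears a methyl group and is singly bonded to C4, and C4 bears the para-fluorophenyl group and the diazo unit. Within that unit N6 is the central nitrogen with the formal positive charge, and N1 carries the formal negative charge. No bond breaks as drawn. C8-C3 and C4-N6 drop to single bonds, and C3-C4 rises to a double bond. Closure at N1 gives a five-membered ring in which N6 and N1 are neutral. All barriers rest on electronic energies from B3LYP-D3(BJ)/def2-SVP; every barrier is taken from the reactant at its lowest located minimum; the structures are the gas-phase ones throughout, and a solvent model is laid on them in single-point calculations. The barrier of this step is 23.0 kcal/mol in a conductor-like polarizable continuum model of acetonitrile, 22.4 kcal/mol in the SMD (solvation model based on density) continuum model of acetonitrile, a shift of -0.6 kcal/mol with the change of model. Taking the 97 counted steps of the class together, eight of ten shifts lie from -0.7 kcal/mol to -0.3 kcal/mol, around a median of -0.6 kcal/mol; this step is one of the counted; it lies within that span. If a further step of this class is in question, the class's rule gives that step's barrier in the SMD model of acetonitrile as the one in the conductor-like model of acetonitrile less 0.6 kcal/mol, the margin being 0.3 kcal/mol, the span's greatest distance from the median; the margin is as wide as the shift scatters in the class and says nothing of a model's accuracy. Put to this step, the rule gives 23.0 kcal/mol less 0.6 kcal/mol, or 22.4 kcal/mol: to the tenth the barrier computed in the SMD model of acetonitrile; the barrier in the conductor-like model of acetonitrile, left as it is, lies 0.6 kcal/mol from the value computed in the SMD model of acetonitrile.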